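The bonds that have to be made and broken are read from the labelled reaction: `COC(=O)[C@@:7]12C[C@H]([Se]C)[C@@H:9]([CH:4]=[N:6]1)[N:1]=[N:8]2>>COC(=O)[C:7]1=[N:6][CH:4]=[CH:9][C@@H]([Se]C)C1.[N:1]#[N:8]`. As drawn, from left to right, this step is a retro-Diels-Alder loss of dinitrogen from the bicyclic adduct of an azine and an alkene.

Two bonds break, C7-N8 and N1-C9, and no pair of atoms that stands apart in the reactant is joined in a product. The bicyclic reactant `COC(=O)[C@@:7]12C[C@H]([Se]C)[C@@H:9]([CH:4]=[N:6]1)[N:1]=[N:8]2` has C7 and C9 as its bridgeheads. Three bridges of two atoms each link them: N8 and N1, joined by a double bond; N6 and C4, joined by a double bond; and a methylene carbon bonded to a carbon that carries the methylselanyl group. Any two bridges with the two bridgeheads make a six-membered ring. C7 carries the methyl ester group and the methylene carbon beside its nitrogen neighbours N6 and N8. C9 carries one hydrogen, and its other neighbours are N1, C4 and the selenium-bearing carbon. Two molecules stand on the product side. Dinitrogen, `[N:1]#[N:8]`, consists of N1 and N8, with N8-N1 drawn as a triple bond. The other product, `COC(=O)[C:7]1=[N:6][CH:4]=[CH:9][C@@H]([Se]C)C1`, is a single six-membered ring with one nitrogen. Its ring atoms are, in sequence, C7, N6, C4, C9, the selenium-bearing carbon and the methylene carbon. In it C7-N6 rises to a double bond, C9-C4 rises to a double bond, and C4-N6 drops to a single bond.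

The geometries come from B3LYP-D3(BJ)/def2-SVP and stay the same at both levels; the comparison is of electronic energies in the gas phase; reaction energies are differences between the separate, relaxed molecules of the two sides. From M06-2X/def2-TZVP to ωB97M-V/def2-TZVP this step's reaction energy goes from -41.9 kcal/mol to -38.9 kcal/mol, a shift of +3.0 kcal/mol. In this class, with 538 steps counted, shifts run from +1.8 kcal/mol to +2.5 kcal/mol in eight cases of ten, with a median of +2.1 kcal/mol; this step, one of those counted, lies over that span. With a further step of this class in hand, add 2.1 kcal/mol to its reaction energy at M06-2X/def2-TZVP to estimate the one at ωB97M-V/def2-TZVP; the margin is 0.4 kcal/mol, as far as that span reaches from the median; it is the shift's spread that the margin measures: how near either level comes to the true value is another matter. This step by the rule: -41.9 kcal/mol plus 2.1 kcal/mol comes to -39.8 kcal/mol; at ωB97M-V/def2-TZVP the calculation gives -38.9 kcal/mol; 0.9 kcal/mol apart, outside the margin.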